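What changes, atom by atom, when this nitro-substituted ring system gives off dihydrogen?

Let us begin with the groups on the reacting atoms, in the step as drawn: `O=[N+]([O-])c1cccc([C@H:4]2[CH:3]=[CH:7][CH2:10][CH:5]=[CH:8]2)c1>>O=[N+]([O-])c1cccc(-[c:4]2[cH:3][cH:7][cH:10][cH:5][cH:8]2)c1.[H][H]`. The step drawn here, read from left to right, is a loss of dihydrogen from a cyclohexa-1,4-diene to an arene.

On the left stands one molecule, built around a six-membered carbon ring of C4, C3, C7, C10, C5 and C8, with double bonds at C3-C7 and C5-C8. C4 carries H4 and a benzene ring, and that benzene ring bears a nitro group meta to its link with C4. C10, across the ring from C4, is a methylene carbon: it carries H10 and one further hydrogen. Each reacting carbon has a doubly bonded carbon on either side: C3 and C8 flank C4, and C7 and C5 flank C10.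

On the right stand two molecules. One is dihydrogen, made of H4 and H10, with H4-H10 as the new bond. The other consists of two benzene rings joined by a single bond: the ring with the nitro group, and the ring of C4 to C10, now an arene ring. H4-C4 and C10-H10 are gone. C4 now holds the nitro-bearing ring and no hydrogen, and C10 holds one hydrogen. Within the new arene ring, C4-C3, C4-C8, C7-C10 and C10-C5 gain double-bond character, whereas C3-C7 and C5-C8 lose double-bond character.

By reaction energy is meant the difference between the separate, relaxed molecules of the two sides; the comparison is of electronic energies in the gas phase; the geometries come from B3LYP-D3(BJ)/def2-SVP and stay the same at both levels. At B3LYP-D3(BJ)/def2-SVP this step's reaction energy is -4.9 kcal/mol; at ωB97M-V/def2-TZVP it is -1.4 kcal/mol: a shift of +3.5 kcal/mol. Within the class, over 117 counted steps, the shift has a median of +2.7 kcal/mol, eight of ten from +2.3 kcal/mol to +3.5 kcal/mol; this step, one of those counted, lies at the upper end of that span. With a further step of this class in hand, the estimate of the reaction energy at ωB97M-V/def2-TZVP is the value at B3LYP-D3(BJ)/def2-SVP plus 2.7 kcal/mol, with a margin of 0.8 kcal/mol, that span's farthest reach from its median; the margin tells how well the one level can stand in for the other in this class, not how accurate either is. On this step: -4.9 kcal/mol plus 2.7 kcal/mol gives -2.2 kcal/mol; the calculation at ωB97M-V/def2-TZVP has -1.4 kcal/mol, 0.8 kcal/mol away, inside the margin.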